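`[CH:7]#[N+:1][S-:2].CC(=O)O[C:8]1=[CH:3]CCCC1>>CC(=O)O[C@:8]12CCCC[C@H:3]1[CH:7]=[N:1][S:2]2`

`[CH:7]#[N+:1][S-:2].c1coc([C:8]2=[CH:3]CCCC2)n1>>c1coc([C@@:8]23CCCC[C@@H:3]2[CH:7]=[N:1][S:2]3)n1`

Each of the two reactions drawn here, read from left to right, is a 1,3-dipolar cycloaddition of a nitrile sulfide to an alkene.

Start with what stays the same. In the acetoxy member and in the oxazol-2-yl member alike, one partner is the same small nitrile sulfide: a chain of C7, N1 and S2, with one hydrogen on C7, C7-N1 drawn as a triple bond, a formal plus on N1 and a formal minus on S2. The other partner is a cyclohexene in both, with its double bond between C3 and C8; C3 carries one hydrogen. Two bonds form, C7-C3 and S2-C8, and no bond breaks outright. C3-C8 drops to a single bond, and C7-N1 ends up as a double bond. The one change is the group on C8, an atom that takes one of the new bonds. In the acetoxy member that group is an acetate tied on through its oxygen; in the oxazol-2-yl member it is a five-membered ring holding oxygen and nitrogen, tied on through the carbon between them. Each product has two fused rings: a new five-membered ring of C3, C7, N1, S2 and C8, sharing C3-C8 with the old six-membered ring. The group stays on C8, now a carbon with four single bonds, one of them to S2.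

Gaps of 1.0 kcal/mol or less are left uncalled; the barriers are given at B3LYP-D3(BJ)/def2-SVP, in the gas phase, all of them; the two barriers have the same kind of zero: the separated molecules; the geometries come from B3LYP-D3(BJ)/def2-SVP for both kinds of energy, the harmonic frequencies from the same level; 298.15 K and 1 atm, ideal gas, are the conditions of the free energies; two freely moving molecules have become one body at the saddle point, which trades translation and rotation for vibration, and the free energy counts this trade where the electronic energy does not.

The barriers in electronic energy are 6.0 kcal/mol for the acetoxy member and 4.9 kcal/mol for the oxazol-2-yl member; the oxazol-2-yl member's is the lower by 1.1 kcal/mol.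

The acetoxy member comes to a barrier of 18.8 kcal/mol in free energy, the oxazol-2-yl member to one of 17.2 kcal/mol; the gap is 1.6 kcal/mol, and the lower barrier is the oxazol-2-yl member's.

The acetoxy member's barrier moves by +12.8 kcal/mol from electronic energy to free energy, the oxazol-2-yl member's by +12.3 kcal/mol; the gap, the oxazol-2-yl member's barrier less the acetoxy member's, goes from -1.1 kcal/mol to -1.6 kcal/mol: a move of 0.5 kcal/mol.

With 522 pairs of 364 reactions of this class counted, the same change of the kind of energy moves a barrier by 13.0 kcal/mol in the median and a pair's gap by 0.5 kcal/mol, sizes without sign; eight of ten gaps move by 1.0 kcal/mol or less; the order that is called in electronic energy, in 284 pairs, stands in free energy in 229, is turned round in 1 and is too close to call in 54; this pair is one of those counted.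

Turning to a further pair of the class, the gap in free energy is usually found within 1.0 kcal/mol of the gap in electronic energy; the barriers themselves move at least twice as far: 13.0 kcal/mol in the median against 0.5 kcal/mol; none of these numbers says how accurate the harmonic treatment is.

For this pair the gap's move is 0.5 kcal/mol: within the 1.0 kcal/mol that covers eight cases of ten; and the order stands: the lower barrier is the oxazol-2-yl member's in electronic energy and in free energy.

How often such an estimate holds was counted on some computed cases of the class; for further cases it may hold less often.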